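`C/[N+:1]([O-:5])=[CH:8]/C1CC1.C[C:2]#[C:4]CO`

C8-C2 and O5-C4 are the two bonds I have to make. No bond is drawn as breaking. I write the step down: `C/[N+:1]([O-:5])=[CH:8]/C1CC1.C[C:2]#[C:4]CO>>C[N:1]1[O:5][C:4](CO)=[C:2](C)[C@H:8]1C1CC1`.

I read the left side first. In `C/[N+:1]([O-:5])=[CH:8]/C1CC1`, N1 carries a methyl group and the positive charge. O5 carries the negative charge. C8 carries a cyclopropyl ring and one hydrogen, and C8-N1 is drawn double. In `C[C:2]#[C:4]CO`, C2 and C4 are joined by a triple bond. C2 carries a methyl group, and C4 carries a hydroxymethyl group.

Now the right side, `C[N:1]1[O:5][C:4](CO)=[C:2](C)[C@H:8]1C1CC1`. I walk round the new ring: N1, O5, C4, C2, C8, and back to N1. C8-N1 drops to a single bond. C2-C4 is drawn double. N1 keeps its methyl group, and both formal charges are gone. The new ring of the product has five atoms, and the cyclopropyl ring stays as it was drawn.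

The step drawn here, read from left to right, is a 1,3-dipolar cycloaddition of a nitrone to an alkyne.

That settles the drawing. I follow the path next, and I fix my terms. Energies are given in electronic energy at B3LYP-D3(BJ)/def2-SVP in the gas phase and a barrier is counted from the complex of the two partners, unless something else is named. The charges are IAO charges and the bond orders are of Wiberg's kind, in the IAO basis.

I look at C8-C2 and O5-C4. The point at 3% of the stretch of the path in which the bonds change has an electronic energy at B3LYP-D3(BJ)/def2-SVP in the gas phase of 11.8 kcal/mol above the complex of the two partners, with 2.60 Å for C8-C2 (bond order 0.06), 2.55 Å for O5-C4 (0.06).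

Where does the transition state lie? The transition state comes at 39% of the stretch of the path in which the bonds change.

How high is it? The calculation gives a barrier of 22.6 kcal/mol above the complex of the two partners, in electronic energy at B3LYP-D3(BJ)/def2-SVP in the gas phase. Beside it stands a barrier of 24.1 kcal/mol above the complex of the two partners, in electronic energy at ωB97M-V/def2-TZVP//B3LYP-D3(BJ)/def2-SVP in the gas phase.

What do C8-C2 and O5-C4 look like at that top? The point at 39% of the stretch of the path in which the bonds change has an electronic energy at B3LYP-D3(BJ)/def2-SVP in the gas phase of 22.6 kcal/mol above the complex of the two partners, with 2.11 Å for C8-C2 (bond order 0.39), 2.19 Å for O5-C4 (0.29).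

How far have the two forming bonds come there? Early or late is judged here by the bond orders: on average the two forming bonds have come 34% of their way at the transition state (early under 40%, late over 60%), which makes it early; the place on the way, in per cent of the stretch, is a second measure.

I go on past the top, and I take up C8-C2 and O5-C4 again. The point at 96% of the stretch of the path in which the bonds change has an electronic energy at B3LYP-D3(BJ)/def2-SVP in the gas phase of 18.1 kcal/mol below the complex of the two partners, with 1.55 Å for C8-C2 (bond order 0.94), 1.48 Å for O5-C4 (0.92).

At 96% of that stretch the path is not yet at its end: the energy there lies 12.3 kcal/mol above the minimum at the product end of the path. The step comes out with a -30.4 kcal/mol reaction energy between the minima at the two ends of the path, in electronic energy at B3LYP-D3(BJ)/def2-SVP in the gas phase.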